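The groups at the reacting atoms can be read from the drawing, `[C-:7]#[O+:5].C[N:4](O)[C:8](N)=O>>C[N:4](O)[C:7](=[O:5])[C:8](N)=O`.

A carbon-carbon bond forms, a carbon-nitrogen bond forms, a carbon-nitrogen bond breaks and a carbon-oxygen triple bond becomes a double bond: this step and the other members of its class, steps that start from two molecules, taken from a public data set and computed anew, share this pattern of bonds. In the steps of one class the same bonds change and the same ones share an atom; the members have at most 10 non-hydrogen atoms.

One partner is carbon monoxide, `[C-:7]#[O+:5]`, drawn with a triple bond between C7 and O5, a formal negative charge on C7 and a formal positive charge on O5. C7 carries no other substituent. The other partner, `C[N:4](O)[C:8](N)=O`, is a urea whose two nitrogens differ. N4 bears a methyl group and a hydroxy group, and its third bond goes to C8. C8 is the carbonyl carbon of the urea: besides N4, it holds a doubly bonded oxygen and an amino group with two hydrogens. N4 and C8 are the two ends of the bond that is lost, and C7 is the atom that enters between them. N4-C8 breaks, C7-C8 and N4-C7 are the new bonds, and C7-O5 drops to a double bond. The two reactants join into one product, with no atom lost. At the saddle point N4, C7 and C8 form a three-membered ring, and O5 lies outside it. In the product, `C[N:4](O)[C:7](=[O:5])[C:8](N)=O`, two carbonyl carbons are directly bonded: C7 bears O5, N4 and C8, N4 has C7 where C8 stood, and C8 has C7 where N4 stood. The formal charges on C7 and O5 are gone.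

Both barriers count from the separated molecules, at B3LYP-D3(BJ)/def2-SVP, with geometries and harmonic frequencies of that level, as ideal gases at 298.15 K and 1 atm each; in this class two molecules meet at the saddle point. From electronic to Gibbs free energy a barrier adds three changes: zero-point energy, thermal enthalpy, and entropy times minus the temperature. This step's barrier: 56.4 kcal/mol in electronic energy, 67.6 kcal/mol in free energy; the correction is +11.2 kcal/mol. By itself the entropy term is +11.6 kcal/mol: two molecules that moved freely are one unit at the saddle point, and that motion is now vibration. Counted over 66 of the class's steps, the correction has a median of +10.5 kcal/mol; the middle four fifths reach from +9.5 kcal/mol to +11.4 kcal/mol; the step told here lies inside that range. Adding 10.5 kcal/mol to the electronic barrier of each of these steps gave the one in free energy to within 1.0 kcal/mol in at least four cases in five: the margin to keep. Checked on this step itself: 66.9 kcal/mol from the rule, 67.6 kcal/mol from the calculation, a distance of 0.7 kcal/mol, inside the margin. On the same geometries the more reliable ωB97M-V/def2-TZVP gives this step an electronic barrier of 65.0 kcal/mol.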